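`C1CC[C:2]([CH:9]=[O:3])=[C:7]([CH3:6])C1>>C1CC/[C:2](=[CH:9]/[OH:3])[C:7](=[CH2:6])C1`

`C1CC[C:2]([C:9](C2OCCO2)=[O:3])=[C:7]([CH3:6])C1>>C1CC/[C:2](=[C:9](\C2OCCO2)[OH:3])[C:7](=[CH2:6])C1`

As drawn, from left to right, either reaction is a [1,5] sigmatropic shift of hydrogen from a methyl group, cis to the carbonyl group, to the oxygen of an enone or enal, giving a dienol.

Same core in both: a six-membered carbon ring whose C7-C2 bond is drawn double. C7 carries the methyl carbon C6, with H6 as one of its hydrogens. C2 carries the carbonyl carbon C9, double-bonded to O3. The reacting chain runs H6, C6, C7, C2, C9, O3, and the drawn changes are identical for the two: H6-O3 forms and H6-C6 breaks. Along the chain, C6-C7 rises to a double bond, C7-C2 drops to a single bond, C2-C9 rises to a double bond and C9-O3 drops to a single bond.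

The one change is the group on C9. In the hydrogen member it is a hydrogen, and the reactant is an aldehyde. In the 1,3-dioxolan-2-yl member it is a five-membered ring with two oxygens, joined through the carbon between them, and the reactant is a ketone. This group stands directly on C9, an atom of the chain, and its own bonds are drawn alike on both sides.

Each product has a methylene end at C6 on C7 and a C2-C9 double bond leaving the ring, with O3 now a hydroxyl oxygen carrying H6 on C9. Beside that hydroxyl, C9 bears the hydrogen in the hydrogen member's dienol and the five-membered ring in the 1,3-dioxolan-2-yl member's dienol.

No structure is optimised anew for the other kind of energy: geometries and harmonic frequencies are those of B3LYP-D3(BJ)/def2-SVP; the two barriers have the same kind of zero: the reactant at its lowest located minimum; the level B3LYP-D3(BJ)/def2-SVP and the gas phase apply to every barrier here; at 1.0 kcal/mol or less a gap counts as too close to call; for the free energies every molecule counts as an ideal gas at 1 atm and 298.15 K. In electronic energy the calculation gives 30.2 kcal/mol for the hydrogen member and 29.5 kcal/mol for the 1,3-dioxolan-2-yl member; with 0.7 kcal/mol between the two, the barriers are too close to call. In free energy the barrier is 28.3 kcal/mol for the hydrogen member and 27.1 kcal/mol for the 1,3-dioxolan-2-yl member: the two lie 1.2 kcal/mol apart, and the 1,3-dioxolan-2-yl member has the lower barrier. The barriers move by -1.9 kcal/mol for the hydrogen member and by -2.4 kcal/mol for the 1,3-dioxolan-2-yl member between electronic energy and free energy; the 1,3-dioxolan-2-yl member's barrier less the hydrogen member's makes a gap of -0.7 kcal/mol before the change and of -1.2 kcal/mol after, a move of 0.5 kcal/mol. For the 199 pairs counted in this class, which 138 reactions make up, the sizes of the moves have these medians: 1.6 kcal/mol for a barrier, 0.2 kcal/mol for a gap; for eight of ten gaps the move is 0.4 kcal/mol or less; of the 77 pairs with a called gap in electronic energy the order is the same in free energy for 66, the other way round for none and too close to call for 11; this pair is among those counted. Where a further pair of the class comes in, what the gap is in electronic energy serves as the estimate in free energy, and eight of ten stay within 0.4 kcal/mol of that; the barriers themselves move at least twice as far: 1.6 kcal/mol in the median against 0.2 kcal/mol; the 0.4 kcal/mol comes from the spread of the gaps' moves and says nothing of the error of the harmonic treatment. With 0.5 kcal/mol, the move of this pair's gap lies beyond the allowance of 0.4 kcal/mol; in electronic energy the two are too close to call; in free energy the 1,3-dioxolan-2-yl member has the lower barrier.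

How often such an estimate holds was counted on some computed cases of the class; for further cases it may hold less often.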